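Bromo member: `O=C[C@@]1(Br)C[C@H:6]2[C:5](=O)[O:7][C@@H:9]1[CH:3]=[CH:1]2>>O=[C:5]=[O:7].O=C[C@@]1(Br)C[CH:6]=[CH:1][CH:3]=[CH:9]1`. Ethyl member: `CC[C@@]1(C=O)C[C@@H:6]2[C:5](=O)[O:7][C@H:9]1[CH:3]=[CH:1]2>>O=[C:5]=[O:7].CC[C@@]1(C=O)C[CH:6]=[CH:1][CH:3]=[CH:9]1`. The pair shown is made of two reactions of a single class: each time, from left to right as drawn, a retro-Diels-Alder loss of carbon dioxide from the bicyclic adduct of a 2-pyrone and an alkene.

One group differs: the bromo member has a bromine atom where the ethyl member has an ethyl group. In both, that group stands on the unlabelled quaternary ring carbon that also bears the formyl group. The left-hand side of each reaction is one bicyclic molecule, a six-membered carbon ring spanned by a two-atom lactone bridge. That bridge is C5 and O7, with C5 joined to C6 and O7 joined to C9, and the ring double bond lies between C3 and C1. The right-hand side is two molecules: carbon dioxide and a six-membered carbon ring with two double bonds. In both members, C6-C5 and C9-O7 break. C6-C1 rises to a double bond, and so does C3-C9, while C1-C3 drops to a single bond. O7-C5 rises to a double bond, and C5 with its two oxygens is the carbon dioxide. The carbon bearing the changed group is bonded directly to C9, so on the left-hand side the group is next to an atom that loses a bond. A ring methylene links that carbon to C6. On the right-hand side, the same carbon is bonded to C9, now a double-bond end.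

Reactants and products keep the structures optimised at B3LYP-D3(BJ)/def2-SVP, at whichever level their energy is computed; which member has the lower, that is the more negative, reaction energy is said only for differences above 1.0 kcal/mol; neither the kind of energy nor the medium changes: each number is an electronic reaction energy in the gas phase; either member's reaction energy is a difference between the separate, relaxed molecules of the two sides: right-hand side less left-hand side. At B3LYP-D3(BJ)/def2-SVP, -8.5 kcal/mol is computed as the reaction energy of the bromo member, -3.5 kcal/mol as that of the ethyl member: a difference of 5.0 kcal/mol, and the bromo member lies lower. At ωB97M-V/def2-TZVP the reaction energy of the bromo member is -5.3 kcal/mol and that of the ethyl member -2.2 kcal/mol; the bromo member's reaction energy is the lower of the two, by 3.1 kcal/mol. Subtracting the bromo member's reaction energy from the ethyl member's gives the energy of a formal exchange: the ethyl member's reaction forwards, the bromo member's backwards. The bromo member's reaction energy shifts by +3.2 kcal/mol between B3LYP-D3(BJ)/def2-SVP and ωB97M-V/def2-TZVP; the ethyl member's shifts by +1.3 kcal/mol; that takes the difference from +5.0 kcal/mol to +3.1 kcal/mol: a change of 1.9 kcal/mol. For this class the count runs over 115 pairs, which draw on 117 reactions: one reaction energy shifts by 1.4 kcal/mol and a pair's difference by 0.4 kcal/mol (median sizes); in eight pairs out of ten the difference changes by 0.7 kcal/mol at most; a lower member can be named at B3LYP-D3(BJ)/def2-SVP in 53 pairs: at ωB97M-V/def2-TZVP the same member is lower in 46, the other in none, and the call is too close in 7; this pair is one of the pairs counted for the class. If a pair is a new one of this class, the difference at ωB97M-V/def2-TZVP can be put equal to the one at B3LYP-D3(BJ)/def2-SVP, a rule that is off by 0.7 kcal/mol or less eight times out of ten; of the 53 ranked pairs the ranking survives in 46; for a single reaction energy the median shift is 1.4 kcal/mol: at least twice a difference's 0.4 kcal/mol; the counts compare one setting with the other and give no verdict on either level. This pair: a change of 1.9 kcal/mol in the difference, outside the 0.7 kcal/mol that covers eight pairs in ten; and the bromo member keeps the lower reaction energy from B3LYP-D3(BJ)/def2-SVP to ωB97M-V/def2-TZVP.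

How often such an estimate holds was counted on some computed cases of the class; for further cases it may hold less often.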